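In `C[CH:9]=[C:2]=O.C1COC(C[CH:3]=[O:8])O1>>C[C@@H:9]1[C:2](=O)[O:8][C@@H:3]1CC1OCCO1` the bonds that form are C9-C3 and C2-O8, and the bonds that drop to a single bond are C9-C2 and C3-O8. The step drawn here, read from left to right, is a [2+2] cycloaddition of a ketene with a carbonyl compound to a beta-lactone. The ketene is `C[CH:9]=[C:2]=O`, methylketene. Its C9 carries a methyl group and one hydrogen and is double-bonded to C2. C2 carries no hydrogen; its other partner is a doubly bonded oxygen without a label, and that carbon-oxygen bond stands outside the list of bonds that change. The carbonyl compound is `[O:8]=[CH:3]CC1OCCO1`, an aldehyde. Its C3 carries one hydrogen, a double bond to O8 and a methylene group. That methylene group links C3 to the acetal carbon of a five-membered ring, which is built from that carbon, two oxygens and two further methylene groups. None of the ring's bonds stands on the list of bonds that change. The pairing runs across the two molecules: C9, the carbon with the methyl group, bonds to the aldehyde carbon C3, and C2, the central carbon of the ketene, bonds to the aldehyde oxygen O8. The product `C[C@@H:9]1[C:2](=O)[O:8][C@@H:3]1CC1OCCO1` has a new four-membered ring of C9, C2, O8 and C3. In it C2 is a lactone carbonyl carbon, O8 is the ring oxygen, C9 bears the methyl group and a hydrogen, and C3 bears a hydrogen and the chain to the acetal. C9 and C3 are both drawn as stereocentres. The geometries come from B3LYP-D3(BJ)/def2-SVP; the barriers, electronic energies in the gas phase, count from the separated molecules. +3.2 kcal/mol: by so much this step's barrier moves from B3LYP-D3(BJ)/def2-SVP, 19.2 kcal/mol, to B3LYP-D3(BJ)/def2-TZVP, 22.4 kcal/mol. The 357 steps of its class computed alike show +3.0 kcal/mol in the median for that change, eight of ten between +2.2 kcal/mol and +4.1 kcal/mol: this step lies inside that span. The barrier at B3LYP-D3(BJ)/def2-SVP with the class's median added came within 1.1 kcal/mol of the barrier at B3LYP-D3(BJ)/def2-TZVP in eight of ten or more of these steps: allow for as much on a next step of the class. This step's own sum, 22.2 kcal/mol, misses its barrier at B3LYP-D3(BJ)/def2-TZVP by 0.2 kcal/mol: within the allowance.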